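Read as drawn, the reaction `C[S@:7](=[O:1])[C:3]1(CC#N)CCCC[CH2:8]1>>C[S:7][OH:1].N#CC[C:3]1=[CH:8]CCCC1` has a methyl group and the oxygen O1 on the sulfur S7, and S7 stands on the ring carbon C3, which also carries a cyanomethyl group and no hydrogen. As drawn, from left to right, this step is a sulfoxide syn elimination. The left side is a single molecule, the sulfoxide `C[S@:7](=[O:1])[C:3]1(CC#N)CCCC[CH2:8]1`, with a defined configuration at sulfur. Its ring is a six-membered carbocycle. C8, the ring neighbour of C3, carries H8 and one further hydrogen, and O1 is linked to H8 only through S7, C3 and C8. The right side has two molecules. The smaller, `C[S:7][OH:1]`, is methanesulfenic acid, with O1 between S7 and H8, and its sulfur-oxygen bond is drawn single where the sulfoxide has it double. H8-O1 is the new bond on this side. H8-C8 is gone, as H8 passes from C8 to O1. C3-S7 is gone too, and S7 leaves the ring with its methyl group and O1. In the other product, the unsaturated nitrile `N#CC[C:3]1=[CH:8]CCCC1`, C8-C3 rises to a double bond. C3 is now an alkene carbon with no hydrogen, and C8 is one with a single hydrogen. The geometries come from B3LYP-D3(BJ)/def2-SVP and stay the same at both levels; all energies are electronic energies in the gas phase; a reaction energy is the difference between the separate, relaxed molecules of the two sides. For this step the calculation gives a reaction energy of 11.7 kcal/mol at B3LYP-D3(BJ)/def2-SVP and of 16.5 kcal/mol at ωB97M-V/def2-TZVP, a shift of +4.8 kcal/mol. For this class (121 counted steps), the same change of level shifts the reaction energy by +6.0 kcal/mol in the median, by +4.6 kcal/mol to +7.3 kcal/mol in eight of ten; this step, not one of those counted, lies inside that span. On a further step of the class, its reaction energy at B3LYP-D3(BJ)/def2-SVP plus 6.0 kcal/mol stands for the one at ωB97M-V/def2-TZVP; 1.4 kcal/mol is the margin, that span's farthest reach from its median; the margin is on the shift between the two levels alone, not on how accurate either level is. For this step the rule yields 11.7 kcal/mol plus 6.0 kcal/mol, that is 17.7 kcal/mol, where ωB97M-V/def2-TZVP gives 16.5 kcal/mol, 1.2 kcal/mol away, inside the margin; taken over unchanged, the value at B3LYP-D3(BJ)/def2-SVP would lie 4.8 kcal/mol from the one at ωB97M-V/def2-TZVP.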